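What happens to the ring of this sultine when it comes apart, and how high is the barrier?

Start with the groups that sit on and next to the reacting atoms, in the step as drawn: `C[C:7]1=[C:6](c2cccc([N+](=O)[O-])c2)[CH2:8][O:1][S@@:5](=O)[CH2:9]1>>C[C:7]([C:6](c1cccc([N+](=O)[O-])c1)=[CH2:8])=[CH2:9].O=[S:5]=[O:1]`. As drawn, from left to right, this step is a retro-hetero-Diels-Alder loss of sulfur dioxide from a sultine to a diene.

The reactant is a six-membered ring of four carbons, one oxygen and one sulfur. Starting at S5, the ring runs through C9, C7, C6, C8 and O1, then closes back on S5. C7 carries a methyl group. C6 carries a phenyl ring with a nitro group in the meta position. C7 and C6 share the one carbon-carbon double bond of the ring. C8 and C9 are methylene groups, each with two hydrogens; C8 is bonded to O1 and C9 to S5. S5 is a stereocentre as drawn, and it holds C9, O1 and a second oxygen, doubly bonded and outside the ring.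

Two bonds break: C9-S5 and C8-O1. The sulfur leaves with both of its oxygens, and no hydrogen changes its place. At the saddle point the reacting atoms form a ring of six atoms, and the shape of that transition state is exo.

In the products, C9-C7 rises to a double bond, C6-C8 rises to a double bond, and C7-C6 drops to a single bond. That gives the diene `[CH2:9]=[C:7](C)[C:6](=[CH2:8])c1cccc([N+](=O)[O-])c1`, with its two methylene ends, the methyl group on C7 and the nitrophenyl group on C6. O1-S5 rises to a double bond, and S5 now bears two doubly bonded oxygens in `O=S=O`.

Electronic energies in the gas phase, barriers from the reactant at its lowest located minimum; both levels on geometries from B3LYP-D3(BJ)/def2-SVP. 21.6 kcal/mol at B3LYP/def2-SVP, 21.1 kcal/mol at B3LYP-D3(BJ)/def2-SVP: this step's barrier moves by -0.5 kcal/mol between the two. Of its class 96 steps are computed alike: for them that move has a median of -0.5 kcal/mol, and eight of ten lie between -2.0 kcal/mol and +0.1 kcal/mol: this step lies inside that span. A small median move, -0.5 kcal/mol: what counts on a next step of this class computed alike is the allowance, 1.5 kcal/mol around the barrier at B3LYP/def2-SVP with the median added: it held in eight of ten or more of these steps. For this step too the sum came within the allowance: 21.1 kcal/mol, 0.0 kcal/mol from its barrier at B3LYP-D3(BJ)/def2-SVP; taken as it is, the barrier at B3LYP/def2-SVP misses that at B3LYP-D3(BJ)/def2-SVP by 0.5 kcal/mol; this step is one of the 96 steps counted.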